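`O=[C:2]1[CH2:4][C@:8](c2ccccc2)(c2ccccc2Cl)[O:1]1`

Note to self: the bonds to track here are C4-C2, C8-O1, C4-C8 and O1-C2, all labelled in `O=[C:2]1[CH2:4][C@:8](c2ccccc2)(c2ccccc2Cl)[O:1]1>>O=[C:2]=[O:1].Clc1ccccc1[C:8](c1ccccc1)=[CH2:4]`. As drawn, from left to right, this step is a loss of carbon dioxide from a beta-lactone ([2+2] cycloreversion to an alkene).

One neutral molecule goes in, two neutral molecules come out, and no atom carries a formal charge on either side. The reactant, `O=[C:2]1[CH2:4][C@:8](c2ccccc2)(c2ccccc2Cl)[O:1]1`, is a four-membered ring of O1, C2, C4 and C8. C2 is the carbonyl carbon: it carries the unlabelled exocyclic oxygen, drawn with a double bond, and is joined to the ring oxygen O1 and to C4. C4 is a methylene group with two hydrogens, sitting between C2 and C8. C8 carries four different groups: O1, C4, a phenyl group and a second aryl ring with chlorine on the carbon ortho to the point of attachment. That makes C8 a stereocentre, drawn with one definite configuration.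

Two ring bonds on opposite edges of the ring are cut: C4-C2 breaks and C8-O1 breaks. The other two ring bonds remain, and each of them rises to a double bond: C4-C8 and O1-C2. Nothing changes on either aryl ring in the drawing, and the chlorine stays on its carbon. No hydrogen moves, and C4 has two hydrogens on both sides of the arrow. The new fragments are `O=[C:2]=[O:1]`, where C2 bears O1 and the former carbonyl oxygen, each by a double bond, and the alkene `[CH2:4]=[C:8](c1ccccc1)c1ccccc1Cl`, where C8 bears the two aryl groups and C4 is the methylene end.

Geometries from B3LYP-D3(BJ)/def2-SVP; on them electronic energies in the gas phase, barriers from the reactant at its lowest located minimum. The barrier of this step: 38.2 kcal/mol at M06-2X/def2-TZVP; 38.3 kcal/mol at ωB97M-V/def2-TZVP; the move, +0.1 kcal/mol. Its class, 166 steps computed alike, has a median of -0.6 kcal/mol for that change, with eight of ten from -1.2 kcal/mol to 0.0 kcal/mol: this step lies over the upper end of that span. The barrier at M06-2X/def2-TZVP with the class's median added came within 0.6 kcal/mol of the barrier at ωB97M-V/def2-TZVP in eight of ten or more of these steps: allow for as much on a next step of the class. On this step itself 38.2 kcal/mol with the median added gives 37.6 kcal/mol, 0.7 kcal/mol from the 38.3 kcal/mol at ωB97M-V/def2-TZVP: outside that allowance.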